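Groups at the reacting atoms, straight from the drawing: `COC(=O)[C:2](C#N)=[N+:6]=[N-:3].C[C:9]#[C:7]C(F)(F)F>>COC(=O)[C@:2]1(C#N)[N:6]=[N:3][C:9](C)=[C:7]1C(F)(F)F`. The step drawn here, read from left to right, is a 1,3-dipolar cycloaddition of a diazo compound to an alkyne. The diazo compound `COC(=O)[C:2](C#N)=[N+:6]=[N-:3]` carries two groups on its carbon C2, a methyl ester and a cyano group. C2 is double-bonded to N6, which bears the formal positive charge; N6 is double-bonded in turn to the terminal nitrogen N3, which bears the formal negative charge. The alkyne is `C[C:9]#[C:7]C(F)(F)F`. Its triple bond is C7-C9; C9 carries a methyl group and C7 a trifluoromethyl group, and neither alkyne carbon has a hydrogen.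

Two bonds form. C2-C7 is a new bond that ties the carbon with the ester and cyano groups to the carbon with the trifluoromethyl group. N3-C9 is a new bond that ties the terminal nitrogen to the carbon with the methyl group. C2-N6 drops to a single bond, and C7-C9 ends up drawn as a double bond. At the saddle point the reacting atoms form a ring of five atoms, and the arrangement is s-cis: the oxygen of the carbonyl group on C2 lies on the same side of its bond to C2 as the double bond C2-N6. The product `COC(=O)[C@:2]1(C#N)[N:6]=[N:3][C:9](C)=[C:7]1C(F)(F)F` holds a new five-membered ring. C2 now bears four single bonds, to the ester group, the cyano group, N6 and C7, and it is drawn as a stereocentre. Neither N3 nor N6 carries a formal charge now.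

Counted from the complex of the two partners: electronic energies, gas phase, geometries from B3LYP-D3(BJ)/def2-SVP throughout. The barrier of this step: 23.7 kcal/mol at B3LYP-D3(BJ)/def2-SVP; 25.3 kcal/mol at B3LYP-D3(BJ)/def2-TZVP; the move, +1.6 kcal/mol. Computed alike, 54 steps of its class show a median move of +0.7 kcal/mol; eight of ten of those steps lie between 0.0 kcal/mol and +1.2 kcal/mol: this step lies over the upper end of that span. Take what B3LYP-D3(BJ)/def2-SVP gives for the barrier of a next step computed alike, add the class's median, and the result estimates the B3LYP-D3(BJ)/def2-TZVP barrier within an allowance of 0.7 kcal/mol: for eight of ten or more of the counted steps the allowance was enough. Before anything is added, this step's two barriers stand 1.6 kcal/mol apart; once the median is added the distance is 0.9 kcal/mol (the sum: 24.4 kcal/mol): outside the allowance. This step belongs to the 54 steps counted.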